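Which of the two new bonds in this step gets going ahead of the other? The step as drawn is `[CH:5]#[N+:1][O-:4].FC(F)(F)Oc1ccc([C:2]#[N:9])cc1>>FC(F)(F)Oc1ccc(-[c:2]2[o:4][n:1][cH:5][n:9]2)cc1`. The step drawn here, read from left to right, is a 1,3-dipolar cycloaddition of a nitrile oxide to a nitrile. Partner A is `[CH:5]#[N+:1][O-:4]`, which bears N1, O4 and C5, and partner B is `[N:9]#[C:2]c1ccc(OC(F)(F)F)cc1`, which bears C2 and N9.

Partner A is a chain of three heavy atoms: C5 carries a hydrogen and a triple bond to N1, N1 carries a formal plus charge, and O4 at the other end carries a formal minus charge. Partner B has its cyano group, C2 and N9, on a benzene ring, with the trifluoromethoxy group at the para position. Two bonds form, C5-N9 and O4-C2, so a ring of five atoms closes: C2, O4, N1, C5 and N9. C2 keeps the benzene ring and C5 keeps its hydrogen, so the new carbon-oxygen bond closes at the carbon with the substituent, and the new carbon-nitrogen bond closes at the carbon with a hydrogen.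

How far apart are these atoms at the saddle point? The optimised structure has 1.99 Å for C5-N9 and 2.37 Å for O4-C2 at the transition state. Once the ring is closed, the same pairs sit at C5-N9 at 1.37 Å at the product end of the path and O4-C2 at 1.34 Å.

To turn distance into bond character, the charges are IAO charges and the bond orders are of Wiberg's kind, in the IAO basis, at B3LYP-D3(BJ)/def2-SVP. How far has each new bond come? The bond order of C5-N9 at the transition state, 0.35, is larger than that of O4-C2, 0.19. C5-N9 has made 27% of its change in bond order at the transition state, and O4-C2 has made 16% of its change in bond order. Along the path O4-C2 lags behind C5-N9.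

What of the bonds already in place? They carry an N1-O4 bond order of 1.37 at the transition state, a C5-N1 bond order of 2.16 and an N9-C2 bond order of 2.56.

Where on the road from reactants to product does this saddle point sit? This is an early transition state, and along the path the bonds change in one stage.

Which partner gives electrons as the two meet? The gap from the HOMO of partner A to the LUMO of partner B at B3LYP-D3(BJ)/def2-SVP, 5.7 eV, is smaller than the gap from the HOMO of partner B to the LUMO of partner A at B3LYP-D3(BJ)/def2-SVP, 7.8 eV. Counting charge on each molecule, partner B has given up 0.03 e of charge at the transition state.

How high is the climb? Energies are given in electronic energy with zero-point energy at ωB97M-V/def2-TZVP//B3LYP-D3(BJ)/def2-SVP in the gas phase, unless something else is named, and a barrier is counted from the complex of the two partners. The calculation gives a barrier of 21.1 kcal/mol in electronic energy with zero-point energy above the complex of the two partners at ωB97M-V/def2-TZVP//B3LYP-D3(BJ)/def2-SVP in the gas phase.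

Where does the step end? It ends with a reaction energy in electronic energy with zero-point energy between the minima at the two ends of the path at ωB97M-V/def2-TZVP//B3LYP-D3(BJ)/def2-SVP in the gas phase that comes to -51.1 kcal/mol.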